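The groups at the reacting atoms can be read off the step as drawn: `[H]/[N:5]=[C:8](\N)C(N)[CH:9]([CH:6]=C)[NH2:7]>>[H]/[N:7]=[CH:9]/C(N)[C:8](N)([NH2:5])[CH:6]=C`. By its class are meant the steps of two public data sets, computed anew, that share its pattern of bonds formed, broken and changed in order between the same elements. In the reactant `[H]/[N:5]=[C:8](\N)C(N)[CH:9]([NH2:7])[CH:6]=C`, a chain of three carbons carries the reacting centres: C8 stands at one end, C9 at the other, and between them lies an unlabelled linking carbon that bears an amino group and one hydrogen. C8 bears no hydrogen. It has a double bond to N5, which carries one hydrogen, a single bond to an amino group, and a single bond to the linking carbon. C9 is a saturated carbon. It bears one hydrogen, the amino group of N7, and a vinyl group attached through C6. N7 carries two hydrogens, and H7 is one of them. C8 and C9 are bonded to the linking carbon and have no bond to each other. Two bonds break and two form. C9-C6 breaks and C8-C6 forms: the vinyl group passes from C9 to C8. N7-H7 breaks and N5-H7 forms: H7 passes from N7 to N5. C9-N7 rises to a double bond, and C8-N5 drops to a single bond. At the saddle point the reacting atoms form a ring of six atoms, running through C8, C6, C9, N7, H7 and N5 and back to C8. In the product `[H]/[N:7]=[CH:9]/C(N)[C:8](N)([NH2:5])[CH:6]=C`, C8 is a saturated carbon bearing the vinyl group and two amino groups, one of them the group of N5 with its two hydrogens; C9 is now an imine carbon with a double bond to N7, which keeps one hydrogen. Geometries from B3LYP-D3(BJ)/def2-SVP; on them electronic energies in the gas phase, barriers from the minimum at the reactant end of the path. At M06-2X/def2-TZVP this step's barrier is 70.9 kcal/mol, at ωB97M-V/def2-TZVP 70.3 kcal/mol: a move by -0.6 kcal/mol. The 42 steps of its class computed alike show +0.7 kcal/mol in the median for that change, eight of ten between -0.6 kcal/mol and +1.6 kcal/mol: this step lies at the lower edge of that span. For a next step of this class computed alike: add the class's median to the barrier at M06-2X/def2-TZVP and allow for 1.3 kcal/mol: in eight of ten or more of these steps the sum lay that near the barrier at ωB97M-V/def2-TZVP. This step's own sum, 71.6 kcal/mol, misses its barrier at ωB97M-V/def2-TZVP by 1.3 kcal/mol: within the allowance; with nothing added the two barriers lie 0.6 kcal/mol apart; this step is itself among the 42 steps counted.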